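As drawn, `C[C:6](O)=[C:2](C)C.N[CH:7]=[O:1]>>C[C@@:6]1(O)[C@@H:7](N)[O:1][C:2]1(C)C` puts a hydroxyl group and a methyl group on C6, two methyl groups on C2, an amino group and a hydrogen on C7, and nothing beyond its double bond on O1. In this step a carbon-carbon bond forms, a carbon-oxygen bond forms, a carbon-carbon double bond becomes a single bond and a carbon-oxygen double bond becomes a single bond; the steps of its class, steps that start from two molecules, taken from a public data set and computed anew, all share this pattern of bonds between the same elements. Membership goes by the changing bonds and by which of them share an atom, not by what else the molecules bear; the largest member has 10 non-hydrogen atoms. The enol `C[C:2](C)=[C:6](C)O` carries its carbon-carbon double bond between C6 and C2, with the hydroxyl oxygen bonded directly to C6. Formamide, `N[CH:7]=[O:1]`, carries its carbon-oxygen double bond between C7 and O1, with the amino nitrogen bonded directly to C7. Two bonds form in this step: C6-C7 joins the hydroxyl-bearing carbon of the enol to the formamide carbon, and C2-O1 joins the dimethyl carbon of the enol to the formamide oxygen. C6-C2 drops to a single bond, and C7-O1 drops to a single bond. The product `C[C:2]1(C)[O:1][C@H:7](N)[C@@:6]1(C)O` is an oxetane: its new ring has four atoms, C6, C7, O1 and C2, with O1 as the one oxygen between C7 and C2. C6, C7 and C2 are each bonded to four atoms, and the drawing gives C6 and C7 a set configuration. Counted from the separated molecules: electronic energies, gas phase, geometries from B3LYP-D3(BJ)/def2-SVP throughout. The barrier of this step: 60.0 kcal/mol at B3LYP/def2-SVP; 53.1 kcal/mol at B3LYP-D3(BJ)/def2-SVP; the move, -6.9 kcal/mol. In its class, 193 steps computed alike, the same change comes to -5.7 kcal/mol in the median and to between -7.1 kcal/mol and -4.8 kcal/mol in eight of ten: this step lies inside that span. Take the barrier at B3LYP/def2-SVP of a next step computed alike and add the median of its class; the barrier at B3LYP-D3(BJ)/def2-SVP should lie within 1.4 kcal/mol of that: of the steps counted, eight of ten or more bear that out. Taken as it is, this step's barrier at B3LYP/def2-SVP misses the one at B3LYP-D3(BJ)/def2-SVP by 6.9 kcal/mol; once the median is added the distance is 1.2 kcal/mol (the sum: 54.3 kcal/mol): within the allowance. This step is itself among the 193 steps counted.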